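Start with what the forecaster could see: the structures, the bonds that change, the level, the medium and the question asked. What could it not see? Any number of the calculation. Here is the step as drawn: `O=[N+]([O-])c1ccc([C:9]#[N+:4][O-:2])cc1.[CH:1]#[CH:8]>>O=[N+]([O-])c1ccc(-[c:9]2[n:4][o:2][cH:8][cH:1]2)cc1`. The step drawn here, read from left to right, is a 1,3-dipolar cycloaddition of a nitrile oxide to an alkyne. Partner A is `O=[N+]([O-])c1ccc([C:9]#[N+:4][O-:2])cc1`, which bears O2, N4 and C9, and partner B is `[CH:1]#[CH:8]`, which bears C1 and C8.

Read the drawing with me. On the left, C9 carries a benzene ring with a nitro group para to it. C9 is triply bonded to N4, which bears a formal positive charge, and O2 bears a formal negative charge. In partner B, C1 and C8 are joined by a triple bond, and each bears one hydrogen. On the right, five atoms stand in one ring: C9, N4, O2, C8 and C1. What must happen? Two bonds form, C9-C1 and O2-C8.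

Now put yourself in the forecaster's place. The forecaster reasoned that the nitro group would pull electron density out of the nitrile oxide. It reasoned that partner B would react sluggishly with no substituent on it. The forecaster judged that nitrile oxides would be reactive dipoles all the same. From these points the forecaster inferred a definite height for the barrier. And the transition state? The forecaster reasoned that the two new bonds would differ. It expected the carbon-carbon bond to be the stronger and better-matched contact. It expected the carbon-oxygen contact to stay the wider of the two. The forecaster reasoned that a strongly exothermic ring closure should give an early transition state.

Turn now to the calculation, and fix the convention for its energies: the level is ωB97M-V/def2-TZVP//B3LYP-D3(BJ)/def2-SVP in the gas phase, the energies are given in electronic energy with zero-point energy and a barrier is counted from the separated molecules, unless something else is named. How high is the barrier, then? The barrier in electronic energy with zero-point energy above the separated molecules in the gas phase, always with the saddle point and the minima on both sides as optimised at B3LYP-D3(BJ)/def2-SVP, comes to 10.7 kcal/mol at B3LYP-D3(BJ)/def2-SVP, 16.3 kcal/mol at M06-2X/6-311+G(d,p), 12.4 kcal/mol at PBE0-D3(BJ)/def2-TZVP, 14.4 kcal/mol at ωB97X-D/def2-SVP and 14.9 kcal/mol at ωB97M-V/def2-TZVP. The blind forecast of 13.0 kcal/mol for the barrier in electronic energy with zero-point energy above the separated molecules at ωB97M-V/def2-TZVP//B3LYP-D3(BJ)/def2-SVP in the gas phase came out 1.9 kcal/mol too low, which counts as a hit.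

What separates the two ends of the step? Between them lies a reaction energy of -81.2 kcal/mol between the separate, relaxed molecules of the two sides, in electronic energy with zero-point energy at ωB97M-V/def2-TZVP//B3LYP-D3(BJ)/def2-SVP in the gas phase. How many stages does the path have? The path has a single stage.

Where does the energy of the climb go? Split the saddle point into its two distorted partners. The electronic distortion energy of partner B at B3LYP-D3(BJ)/def2-SVP in the gas phase, 4.6 kcal/mol, is smaller than that of partner A, 16.6 kcal/mol. Between the two partners acts an electronic interaction energy of -11.1 kcal/mol between the two distorted partners at the transition state at B3LYP-D3(BJ)/def2-SVP in the gas phase. Which frontier pairing lies closer in energy? The gap from the HOMO of partner A to the LUMO of partner B at B3LYP-D3(BJ)/def2-SVP, 8.1 eV, is larger than the gap from the HOMO of partner B to the LUMO of partner A at B3LYP-D3(BJ)/def2-SVP, 4.8 eV.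

Let us look at the geometry of the saddle point, beginning with the carbon-carbon contact. In the optimised structure you find C9-C1 measuring 2.23 Å at the transition state. The forecast of 2.20 Å for C9-C1 came out 0.03 Å too short, which counts as a hit.

Turn to the oxygen end, where the same structure has O2-C8 measuring 2.36 Å. The forecast of 2.45 Å for O2-C8 came out 0.09 Å too long, which counts as a hit. For scale, the calculation has C9-C1 measuring 1.43 Å at the product end of the path and O2-C8 measuring 1.34 Å.

How far have the bonds come? Here you need one more convention: bond orders are Wiberg bond orders in the IAO basis and charges are IAO charges, at B3LYP-D3(BJ)/def2-SVP. The saddle point shows C9-C1 with a bond order of 0.27 at the transition state and O2-C8 with a bond order of 0.20. Among the bonds of the starting framework you see N4-O2 with a bond order of 1.45, C9-N4 with a bond order of 2.06 and C1-C8 with a bond order of 2.69. And the charges on the two partners? The calculation places a net charge of -0.01 e on partner A at the transition state and a net charge of 0.01 e on partner B at the transition state.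

Now compare the new bonds with the product: C9-C1 has covered 22% of the way to its product bond order at the transition state, and O2-C8 has covered 16% of the way to its product bond order. On average the two forming bonds stand at 19% of their change in bond order. The blind forecast that the transition state would be early holds: this is an early transition state.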